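Student: The same two molecules can close the ring in two orientations; which one does the calculation put ahead, and by how much?

Begin with what the drawings show. The first molecule, `C/[N+:4]([O-:9])=[CH:3]/c1ccc(Cl)cc1`, has a carbon C3 double-bonded to a positively charged nitrogen N4, which in turn bears a negatively charged oxygen O9. C3 carries one hydrogen and the chlorophenyl ring, and N4 carries a methyl group. The second molecule, `FC(F)(F)[C:5]#[CH:7]`, is an alkyne. Its carbon C5 bears the trifluoromethyl group, and its carbon C7 bears only a hydrogen.

Now the fork. The three atoms C3, N4 and O9 meet the two alkyne carbons, and in each path the reacting atoms form a ring of five atoms at the transition state. On the substituted carbon at carbon path, C3-C5 forms and O9-C7 forms, which gives `C[N:4]1[O:9][CH:7]=[C:5](C(F)(F)F)[C@H:3]1c1ccc(Cl)cc1`. On the substituted carbon at oxygen path, C3-C7 forms and O9-C5 forms, which gives `C[N:4]1[O:9][C:5](C(F)(F)F)=[CH:7][C@@H:3]1c1ccc(Cl)cc1`. In the one product the trifluoromethyl group stands on the ring carbon next to C3, in the other on the ring carbon next to O9.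

A forecaster who saw only the structures worked as follows. The forecaster reasoned that O9 should be the more nucleophilic end of the three-atom unit, since it carries the negative charge. It reasoned that the trifluoromethyl group would pull electron density out of the triple bond and would leave C7 as the more electrophilic end. The forecaster expected that the best pairing would be O9 with C7 and C3 with C5. Against this, the forecaster argued that the trifluoromethyl group and the chlorophenyl group would have to approach each other on that path, which it thought would take back part of the advantage. The forecaster judged that the electronic preference would still win.

A word on conventions: energies are given in electronic energy at ωB97M-V/def2-TZVP//B3LYP-D3(BJ)/def2-SVP in the gas phase, unless something else is named, and a barrier is counted from the separated molecules. On the question of which barrier is which, the blind forecast that the substituted carbon at carbon path would have the lower barrier holds: the barrier in electronic energy above the separated molecules at ωB97M-V/def2-TZVP//B3LYP-D3(BJ)/def2-SVP in the gas phase on the substituted carbon at carbon path, 9.3 kcal/mol, is lower than that on the substituted carbon at oxygen path, 10.9 kcal/mol. As for the size of the gap, the blind forecast of 2.0 kcal/mol for the gap by which the substituted carbon at carbon path would lie below the other, both barriers taken in electronic energy above the separated molecules at ωB97M-V/def2-TZVP//B3LYP-D3(BJ)/def2-SVP in the gas phase, came out 0.4 kcal/mol too large, which counts as a hit.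

Next, look at how far the new bonds have come at each saddle point. Here the bond orders are of Wiberg's kind, in the IAO basis, at B3LYP-D3(BJ)/def2-SVP. On the path that joins C5 to C3, C3-C5 has made 28% of its change in bond order at the transition state of the substituted carbon at carbon path, and O9-C7 has made 33% of its change in bond order. The calculation's reading of that pair is that O9-C7 and C3-C5 are about equally far along at the transition state of the substituted carbon at carbon path. On the other path, C3-C7 has made 33% of its change in bond order at the transition state of the substituted carbon at oxygen path, and O9-C5 has made 32% of its change in bond order. Set side by side, the mean share of their change in bond order that the two forming bonds have made at the transition state of the substituted carbon at oxygen path, 32%, and that at the transition state of the substituted carbon at carbon path, 31%, are about the same. For the position of the saddle points, the transition state is early in both paths. On how evenly the bonds change, the synchronicity at the transition state of the substituted carbon at oxygen path, 0.98, is larger than that at the transition state of the substituted carbon at carbon path, 0.92.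

The products differ as well: the reaction energy in electronic energy between the separate, relaxed molecules of the two sides at ωB97M-V/def2-TZVP//B3LYP-D3(BJ)/def2-SVP in the gas phase on the substituted carbon at carbon path, -54.2 kcal/mol, is lower than that on the substituted carbon at oxygen path, -50.2 kcal/mol.

That brings us to your question. In the calculation, the barrier in electronic energy above the separated molecules at ωB97M-V/def2-TZVP//B3LYP-D3(BJ)/def2-SVP in the gas phase of the substituted carbon at carbon path lies 1.6 kcal/mol below that of the substituted carbon at oxygen path. Accordingly, the substituted carbon at carbon path is favoured over the substituted carbon at oxygen path, of the paths computed.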